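`O=C1CC[N+:3](=[CH2:4])[N-:8]1.N#CC[CH:1]=[CH2:9]>>N#CC[C@@H:1]1[CH2:4][N:3]2CCC(=O)[N:8]2[CH2:9]1`

`O=C1CC[N+:3](=[CH2:4])[N-:8]1.C1CC1[CH:1]=[CH2:9]>>O=C1CC[N:3]2[CH2:4][C@H:1](C3CC3)[CH2:9][N:8]12`

Read from left to right, both reactions drawn here are of one class: each is a 1,3-dipolar cycloaddition of an azomethine imine to an alkene.

Both reactions start from one azomethine imine. Its five-membered ring holds a carbonyl group, two methylene groups and two adjacent nitrogen atoms. N3 carries the positive charge and a double bond to the exocyclic methylene carbon C4; N8 carries the negative charge and is bonded to the carbonyl carbon. The partner in each case is a terminal alkene, whose substituted carbon C1 is double-bonded to the methylene end C9. In both members two bonds form, C4-C1 and N8-C9; in the same step C4-N3 drops to a single bond, and C1-C9 drops to a single bond. The formal charges on N3 and N8 are absent from the drawn products. The one group that is changed stands directly on C1, an atom that forms a new bond: the cyanomethyl member has there a methylene group bearing a cyano group, and the cyclopropyl member has a cyclopropyl ring joined through one ring carbon. Each product is a bicycle of two five-membered rings that share the nitrogen-nitrogen bond. The new ring runs through N3, C4, C1, C9 and N8, with the changed group as its substituent on C1 and the carbonyl group still bonded to N8.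

Either member's barrier starts from the separated molecules; no lower barrier is named where the two lie within 1.0 kcal/mol; each structure is optimised at B3LYP-D3(BJ)/def2-SVP, and the harmonic frequencies are computed on it at the same level; the level B3LYP-D3(BJ)/def2-SVP and the gas phase apply to every barrier here; to get the zero-point-corrected energy, the harmonic vibrations' zero-point energy is added to the electronic energy. In electronic energy one finds a barrier of 5.3 kcal/mol for the cyanomethyl member and of 7.7 kcal/mol for the cyclopropyl member: the two lie 2.4 kcal/mol apart, and the cyanomethyl member has the lower barrier. In the zero-point-corrected energy the calculation gives 7.1 kcal/mol for the cyanomethyl member and 9.4 kcal/mol for the cyclopropyl member; between the two lies a gap of 2.3 kcal/mol, the cyanomethyl member being the lower. The barriers move by +1.8 kcal/mol for the cyanomethyl member and by +1.7 kcal/mol for the cyclopropyl member between electronic energy and the zero-point-corrected energy; taken as the cyclopropyl member's barrier less the cyanomethyl member's, the gap is +2.4 kcal/mol in electronic energy and +2.3 kcal/mol in the zero-point-corrected energy, a move of 0.1 kcal/mol. With 66 pairs of 96 reactions of this class counted, barriers move by 1.6 kcal/mol in the median, gaps by 0.2 kcal/mol, each taken without its sign; in eight of ten pairs the gap moves by 0.4 kcal/mol at most; of the 42 pairs whose gap is called in electronic energy, the order in the zero-point-corrected energy is the same in 42, the reverse in none and too close to call in none; this pair is one of those counted. Should a further pair of this class come up, the estimate of the gap in the zero-point-corrected energy is the gap in electronic energy, to within 0.4 kcal/mol in eight cases of ten; the barriers themselves move at least twice as far: 1.6 kcal/mol in the median against 0.2 kcal/mol; what is counted is what the change of the kind of energy does to a pair's gap, not the error of the harmonic treatment. Here the gap moves by 0.1 kcal/mol, which is within the allowance of 0.4 kcal/mol; the cyanomethyl member has the lower barrier in electronic energy and in the zero-point-corrected energy alike: the order holds.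

How often such an estimate holds was counted on some computed cases of the class; for further cases it may hold less often.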